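`[H]/N=[C:8]1\[C:9](=O)N[CH:3]=[C:5]1C`

Notes to self on this ring contraction. C9-C3 forms and C9-C8 breaks, both in the same step. Alongside that, the drawn structures show C8-C5 rising to a double bond and C5-C3 dropping to a single bond. The whole labelled step is `[H]/N=[C:8]1\[C:9](=O)N[CH:3]=[C:5]1C>>C[C:5]([CH:3]1N[C:9]1=O)=[C:8]=N`.

Reading the reactant `[H]/N=[C:8]1\[C:9](=O)N[CH:3]=[C:5]1C`: a five-membered ring holding the amide nitrogen, the carbonyl carbon C9, the imine carbon C8, the methyl-bearing C5 and C3. The carbonyl carbon lets go of C8 and attaches to C3, its partner across the ring. The nitrogen stays bonded to both C9 and C3, so the product `C[C:5](=[C:8]=N)[CH:3]1N[C:9]1=O` has a three-membered ring of C3, nitrogen and C9. C8 is left outside that ring, doubly bonded to C5 on one side and to its own nitrogen on the other. At the saddle point the reacting atoms C9, C8, C5 and C3 form a ring of four atoms.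

Questions to keep in view. How high is the barrier for this shift of the carbonyl carbon? How does the number differ between the levels applied to the same set of optimised structures?

Convention before any energy: the level is B3LYP-D3(BJ)/def2-SVP in the gas phase and the energies are given in electronic energy, unless something else is named; a barrier is counted from the minimum at the reactant end of the path.

Shifts come before the barriers. With the basis set kept and only the dispersion correction at stake, at B3LYP-D3(BJ)/def2-SVP, in electronic energy, the D3(BJ) dispersion term moves the barrier, counted from the minimum at the reactant end of the path, by 0.6 kcal/mol, which counts as about the same. Then the change of both functional and basis set: set against B3LYP-D3(BJ)/def2-SVP, M06-2X/def2-TZVP//B3LYP-D3(BJ)/def2-SVP raises the barrier, counted from the minimum at the reactant end of the path, by 2.2 kcal/mol, both in electronic energy in the gas phase.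

Now the barriers themselves: keeping the structures of the saddle point and of the minima on both sides as B3LYP-D3(BJ)/def2-SVP gave them, the barrier in electronic energy above the minimum at the reactant end of the path in the gas phase is 94.6 kcal/mol at B3LYP-D3(BJ)/def2-SVP, 94.0 kcal/mol at B3LYP/def2-SVP and 96.9 kcal/mol at M06-2X/def2-TZVP.

The reaction energies get their own paragraph, same order of levels. For the geometry's own level the calculation finds a reaction energy in electronic energy between the minima at the two ends of the path at B3LYP-D3(BJ)/def2-SVP in the gas phase that comes to 59.8 kcal/mol. Leaving out the dispersion term yields a reaction energy in electronic energy between the minima at the two ends of the path at B3LYP/def2-SVP//B3LYP-D3(BJ)/def2-SVP in the gas phase that comes to 58.8 kcal/mol. The third level's single points come out with a reaction energy in electronic energy between the minima at the two ends of the path at M06-2X/def2-TZVP//B3LYP-D3(BJ)/def2-SVP in the gas phase that comes to 54.2 kcal/mol.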